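Let us start with what the forecaster had in hand: the structures, the bonds that change, the level, the medium and the question asked. It had no number from the calculation at all. You are in the same position now. Here is the step as it was drawn: `C[C:2](=[O:7])/[CH:4]=[CH:9]/Cl.C[C:6](C)=[CH:8]c1ccco1>>C[C:2]1=[CH:4][C@H:9](Cl)[C:6](C)(C)[C@@H:8](c2ccco2)[O:7]1`.

As drawn, from left to right, this step is a hetero-Diels-Alder reaction of a heterodiene with an alkene.

Partner A is `C[C:2](=[O:7])/[CH:4]=[CH:9]/Cl`, which bears C2, C4, O7 and C9, and partner B is `C[C:6](C)=[CH:8]c1ccco1`, which bears C6 and C8.

What can you read off the drawing? In partner A, C2 carries a methyl group and the carbonyl oxygen O7, C2 is joined to C4, and C4 is double-bonded to C9, which bears the chlorine. Partner B has a double bond between C6 and C8; C6 carries two methyl groups and C8 carries a furyl group. Two bonds form, C9-C6 and O7-C8, and a six-membered ring closes with O7 in it. In the product as drawn, C4-C2 rises to a double bond, while C9-C4, C2-O7 and C6-C8 each drop to a single bond.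

What would you make of this with nothing else to go on? The forecaster reasoned that conjugation with the carbonyl group made C9 the electrophilic end of partner A. It reasoned that the furyl group would stabilize positive charge on C8 and that C6 would be the nucleophilic end of partner B. It expected C6 to approach C9 first and O7 to trail behind on its way to C8. The forecaster thought that the two methyl groups on C6 would hold the C9-C6 distance somewhat long. The forecaster concluded that both new bonds would still be long at the transition state and that the new sigma bonding would still have to develop. It judged that the transition state should be early. The forecaster assumed that the two partners were activated in complementary ways, and it expected that to keep the barrier from the complex down.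

Now to the calculation, and to the lengths first. How long is C9-C6 at the saddle point? The optimised structure has C9-C6 measuring 2.00 Å at the transition state. The forecast of 2.15 Å for C9-C6 is 0.15 Å longer than the calculated value and counts as a hit. And the oxygen end of the ring? There the same structure has O7-C8 measuring 2.21 Å. The forecast of 2.75 Å for O7-C8 is 0.54 Å longer than the calculated value. For scale, the path ends with C9-C6 measuring 1.55 Å at the product end of the path and O7-C8 measuring 1.44 Å.

A word on terms: by bond order is meant the Wiberg bond order in the IAO basis, by charge the IAO charge, at B3LYP-D3(BJ)/def2-SVP. With that settled, how far have the two new bonds come? The transition state carries a bond order of 0.52 for C9-C6 at the transition state and a bond order of 0.25 for O7-C8. C9-C6 stands at 54% of its change in bond order, and O7-C8 stands at 27% of its change in bond order. On average the two forming bonds stand at 41% of their change in bond order. Where does that place the saddle point on the path? The blind forecast that the transition state would be early does not hold: this is a central transition state. C9-C6 is further along than O7-C8 at the transition state, and the path runs in one stage.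

What of the other bonds in the ring? Inside partner A the same point has a bond order of 1.35 for C4-C2 at the transition state, a bond order of 1.31 for C9-C4 and a bond order of 1.48 for C2-O7. Inside partner B there is a bond order of 1.29 for C6-C8. Does charge pass between the partners? Partner B has given up 0.27 e of charge at the transition state, and partner A has taken up 0.27 e of charge at the transition state.

For the energies that come next, unless the sentence names something else, read every energy as electronic energy at ωB97M-V/def2-TZVP on geometries from B3LYP-D3(BJ)/def2-SVP in the gas phase and every barrier as measured from the complex of the two partners. How far apart are the orbitals of the two partners? The gap from the HOMO of partner A to the LUMO of partner B at B3LYP-D3(BJ)/def2-SVP, 6.4 eV, is larger than the gap from the HOMO of partner B to the LUMO of partner A at B3LYP-D3(BJ)/def2-SVP, 3.6 eV. The step as a whole carries a -21.9 kcal/mol reaction energy between the minima at the two ends of the path, in electronic energy at ωB97M-V/def2-TZVP//B3LYP-D3(BJ)/def2-SVP in the gas phase. What does the distortion of the two partners cost? The calculation counts 22.4 kcal/mol of electronic energy to distort partner A into its transition-state shape at B3LYP-D3(BJ)/def2-SVP in the gas phase. For the other partner it counts 18.9 kcal/mol of electronic energy to distort partner B into its transition-state shape at B3LYP-D3(BJ)/def2-SVP in the gas phase. The saddle point also carries an electronic interaction energy of -22.3 kcal/mol between the two distorted partners at the transition state at B3LYP-D3(BJ)/def2-SVP in the gas phase.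

And from the complex, how high is the climb? Level after level on the same structures (the saddle point and the minima on both sides, from B3LYP-D3(BJ)/def2-SVP), the barrier in electronic energy above the complex of the two partners in the gas phase reads 27.6 kcal/mol at B3LYP-D3(BJ)/def2-SVP, 31.3 kcal/mol at B3LYP/6-31G(d), 29.4 kcal/mol at B3LYP-D3(BJ)/def2-TZVP, 32.4 kcal/mol at ωB97X-D/6-311+G(d,p) and 32.6 kcal/mol at ωB97M-V/def2-TZVP. The blind forecast of 21.0 kcal/mol for the barrier in electronic energy above the complex of the two partners at ωB97M-V/def2-TZVP//B3LYP-D3(BJ)/def2-SVP in the gas phase lies 11.6 kcal/mol under the calculated value.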